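Here is the problem for the board. We take the step `C=[C:2]([N:6](O)[C:7](C)(C)[CH3:4])[CH3:5]>>C[C:7](C)=[CH2:4].[CH4:5].C=[C:2]=[N:6]O`, in which one molecule gives three. The level is B3LYP-D3/TZVP in the gas phase and the energies are given in electronic energy, unless something else is named; a barrier is counted from the reactant as the data set optimised it on its own. The energies are the RGD1 data set's own, at B3LYP-D3/TZVP; the set assigned the saddle point to this reaction with a trained classifier and reports no path followed from it at a DFT level; bond orders and charges are ours, at B3LYP-D3(BJ)/def2-SVP on the data set's geometries. We ask how high the barrier stands and where the transition state sits between the two sides.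

We read the reactant `C=[C:2]([N:6](O)[C:7](C)(C)[CH3:4])[CH3:5]`. N6 carries a hydroxyl group, a tert-butyl group through C7, and an isopropenyl group through C2. C2 bears the methyl carbon C5, and C7 bears the methyl carbon C4 with its hydrogen H4. On the product side we find `C[C:7](C)=[CH2:4]`, `[CH4:5]` and `C=[C:2]=[N:6]O`. Methane holds C5 and H4, so C5-H4 forms, while C4-H4 breaks and C5-C2 breaks. Isobutene has parted from nitrogen, so C7-N6 breaks. In the drawings C7-C4 rises to a double bond, and N6-C2 rises to a double bond as well. The atoms C5, H4, C4, C7, N6 and C2 close a ring of six, and every bond of that ring changes.

What do the four forming and breaking bonds look like at the saddle point? The geometry shows 1.64 Å for C5-H4 and 1.23 Å for C4-H4 and 2.23 Å for C7-N6 and 2.45 Å for C5-C2 at the transition state.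

How far has each bond come? We need a measure: the bond orders are of Wiberg's kind, in the IAO basis and the charges are IAO charges, at B3LYP-D3(BJ)/def2-SVP on the data set's geometries. On the two bonds to hydrogen, C5-H4 has made 30% of its change in bond order at the transition state, and C4-H4 has made 36% of its change in bond order. On the two bonds between heavy atoms, C7-N6 has made 73% of its change in bond order, and C5-C2 has made 74% of its change in bond order. Setting a heavy-atom bond beside a bond to hydrogen, C7-N6 is further along than C4-H4 at the transition state, and at the transition state, C5-C2 is further along than C5-H4. How evenly do the changes run around the ring? The calculation gives a synchronicity of 0.75 at the transition state.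

What becomes of the departing methyl carbon and of the carbon that gives up hydrogen? The calculation puts a charge of -0.63 e on C5 at the transition state and a charge of -0.40 e on C4.

Where, then, does the saddle point sit between the two sides? Over the ring, the four forming and breaking bonds have made 53% of their change in bond order on average, and the transition state is central.

Now the energies. What does it cost to turn one molecule into three? The calculation gives a reaction energy of 33.7 kcal/mol in electronic energy at B3LYP-D3/TZVP in the gas phase (between the molecules of the two sides, each as the data set optimised it on its own). How high is the climb with three bonds breaking in one ring? The calculation gives a barrier of 100.8 kcal/mol in electronic energy at B3LYP-D3/TZVP in the gas phase (above the reactant as the data set optimised it on its own). For the way back it gives a 67.1 kcal/mol reverse barrier in electronic energy at B3LYP-D3/TZVP in the gas phase (above the separate products, each as the data set optimised it on its own).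

Answer: a barrier of 100.8 kcal/mol in electronic energy at B3LYP-D3/TZVP in the gas phase (above the reactant as the data set optimised it on its own); a central transition state.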